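The difluoromethyl member: `FC(F)[C:9]#[N+:7][S-:5].O=C/[CH:4]=[CH:8]/c1ccco1>>O=C[C@@H:4]1[C:9](C(F)F)=[N:7][S:5][C@H:8]1c1ccco1`. The cyanomethyl member: `N#CC[C:9]#[N+:7][S-:5].O=C/[CH:4]=[CH:8]/c1ccco1>>N#CC[C:9]1=[N:7][S:5][C@@H:8](c2ccco2)[C@@H:4]1C=O`. One class holds both reactions shown: taken from left to right as drawn, either one is a 1,3-dipolar cycloaddition of a nitrile sulfide to an alkene.

Single change between the two: the group on C9 is a difluoromethyl group in the difluoromethyl member and a cyanomethyl group in the cyanomethyl member. Now the left-hand side of each. Two separate molecules stand there. One is the nitrile sulfide: N7 sits between C9 and S5, C9-N7 is drawn as a triple bond, N7 carries a formal positive charge and S5 a formal negative one. The other carries an aldehyde group on C4 and a furan ring on C8, with C4-C8 drawn as a double bond.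

The right-hand side of each is one molecule with one new five-membered ring. That ring holds, in sequence, C9, N7, S5, C8 and C4. Two bonds form, for both members: C9-C4 and S5-C8. C4-C8 drops to a single bond. C9-N7 is drawn double on the right. No drawn bond is gone outright, though the two formal charges are.

Where the changed group sits, worth keeping straight: directly on C9, an atom whose bonds change, on both sides. On the left, C9 is the triple-bonded carbon; on the right, it is the ring carbon double-bonded to N7 and bonded to C4. In the difluoromethyl member, the two fluorines sit on the carbon attached to C9. In the cyanomethyl member, a methylene carbon stands between C9 and the cyano group.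

Structures are not part of the comparison: reactants and products are those optimised at B3LYP-D3(BJ)/def2-SVP for both levels; the reaction energies compared are electronic ones, for the gas phase; reaction energies are ranked with their signs, the more negative being the lower, and not ranked at 1.0 kcal/mol or less apart; a reaction energy is, for both members, the difference between the separate, relaxed molecules of the two sides, left-hand side subtracted from right-hand side. Taken at B3LYP-D3(BJ)/def2-SVP, the reaction energy is -43.2 kcal/mol in the difluoromethyl member's case and -40.6 kcal/mol in the cyanomethyl member's; the difluoromethyl member's reaction energy is the lower of the two, by 2.6 kcal/mol. The difluoromethyl member has a reaction energy of -52.8 kcal/mol at ωB97M-V/def2-TZVP, the cyanomethyl member one of -50.8 kcal/mol, so that the difluoromethyl member lies 2.0 kcal/mol lower. The cyanomethyl member's reaction energy less the difluoromethyl member's equals the energy of an exchange on paper, in which the cyanomethyl member's reaction runs forwards and the difluoromethyl member's backwards. On going from B3LYP-D3(BJ)/def2-SVP to ωB97M-V/def2-TZVP the reaction energy of the difluoromethyl member shifts by -9.6 kcal/mol, the one of the cyanomethyl member by -10.2 kcal/mol; that takes the difference from +2.6 kcal/mol to +2.0 kcal/mol: a change of 0.6 kcal/mol. For this class the count runs over 1,131 pairs, which draw on 621 reactions: one reaction energy shifts by 7.4 kcal/mol and a pair's difference by 0.5 kcal/mol (median sizes); in eight pairs out of ten the difference changes by 1.1 kcal/mol at most; 879 pairs can be ranked at B3LYP-D3(BJ)/def2-SVP, and at ωB97M-V/def2-TZVP the ranking is unchanged in 798, reversed in none and lost, as too close, in 81; that count includes this pair. For one more pair from the class, the difference at ωB97M-V/def2-TZVP can be put equal to the one at B3LYP-D3(BJ)/def2-SVP, a rule that is off by 1.1 kcal/mol or less eight times out of ten; the ranking is kept in 798 of 879 ranked pairs; one reaction energy alone shifts by 7.4 kcal/mol in the median, at least double the 0.5 kcal/mol of a difference; the 1.1 kcal/mol reflects how the differences scatter, not how accurate either level is. Carried over unchanged, this pair's difference would be off by 0.6 kcal/mol, within the 1.1 kcal/mol allowed; the difluoromethyl member stays the lower member, at B3LYP-D3(BJ)/def2-SVP and at ωB97M-V/def2-TZVP.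

How often such an estimate holds was counted on some computed cases of the class; for further cases it may hold less often.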